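The reactant is a five-membered lactam ring that carries a hydroxyl group on the carbon next to nitrogen and an enol hydroxyl group on the ring double bond beside the carbonyl group; the product is a four-membered lactam ring with a hydroxycarbene carbon attached outside it. The labelled reaction is `O=[C:1]1NC(O)[CH:9]=[C:4]1[OH:7]>>[H]/[O+:7]=[C-:4]\[CH:9]1C(O)N[C:1]1=O`. One bond forms, C1-C9, and one bond breaks, C1-C4.

The Wiberg bond orders (IAO basis, at B3LYP-D3(BJ)/def2-SVP) of the bonds that change, each at the reactant end of the path, at the transition state and at the product end: C1-C9 0.01, 0.47, 0.92; C1-C4 0.94, 0.32, 0.03; C4-O7 1.12, 1.28, 1.52; C4-C9 1.74, 1.35, 1.04.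

C1 is the carbonyl carbon of the lactam, held in the reactant by the enol carbon C4 and in the product by the neighbouring ring carbon C9, and at the transition state C1-C4, which breaks, has gone through 68% of its change in bond order, the most among the bonds that form or break, and C1-C9, which forms, through 51%, the least. C1-C4 makes up 56% of the stretching of the two forming and breaking bonds in the transition state's imaginary mode (558i cm-1): the largest share.

In e, and once more in the order reactant end of the path, transition state, product end, the labelled atoms bear these IAO charges, at B3LYP-D3(BJ)/def2-SVP: O7 -0.42, -0.38, -0.33; C4 0.17, -0.03, 0.00; C1 0.41, 0.46, 0.41; C9 -0.27, -0.20, -0.23.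

C4 bears the hydroxyl oxygen O7 and is drawn in the product with a formal negative charge next to a formally positive oxygen; among the labelled atoms C4 has become more negative by 0.20 e on the way to the transition state, more than any other. Most of the shift in charge on the labelled atoms is done by the transition state. Three of the changing bonds end at C4, the one to the carbonyl carbon, the one to the hydroxyl oxygen and the one to the ring carbon C9. Reactant end of the path, transition state, product end: in that order, the sum of the Wiberg orders of the changing bonds that end at one atom: C4 (C1-C4, C4-O7 and C4-C9): 3.80, 2.95, 2.59, the transition state's neither the lowest nor the highest of the three by as much as 0.10.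

For the migration of the carbonyl carbon C1 along the former double bond, the calculation gives a barrier of 76.6 kcal/mol in electronic energy above the minimum at the reactant end of the path at ωB97M-V/def2-TZVP//B3LYP-D3(BJ)/def2-SVP in the gas phase.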